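How high is the barrier for `C[N+:7](=[CH2:6])[N-:2]C(=O)C(F)(F)F.C[C:1]#[C:3]C(F)F>>C[N:7]1[CH2:6][C:1](C)=[C:3](C(F)F)[N:2]1C(=O)C(F)(F)F`, and what does its transition state look like?

The forecaster thought of the trifluoroacetyl group on N2 before anything else: it should drain electron density from that anionic nitrogen and leave the dipole a relatively poor nucleophile. Let us read the drawing slowly, the way you would at your desk. As drawn, from left to right, this step is a 1,3-dipolar cycloaddition of an azomethine imine to an alkyne. Partner A is `[CH2:6]=[N+:7](C)[N-:2]C(=O)C(F)(F)F`, which bears N2, C6 and N7, and partner B is `C[C:1]#[C:3]C(F)F`, which bears C1 and C3. Partner A carries a methyl group on N7, a methylene end at C6 and the trifluoroacetyl group on N2. Partner B carries a methyl group on C1 and a difluoromethyl group on C3. Now count what changes: the new bonds C6-C1 and N2-C3 close a five-membered ring, C6-N7 drops to a single bond, and C1-C3 drops to a double bond.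

Follow the forecaster a little further. The forecaster judged that the methyl group on C1 would donate and the difluoromethyl group on C3 would withdraw. It reasoned that both partners would be somewhat electron-poor, and that the frontier orbital match would be weak. Such a match should push the barrier upward. The forecaster took C1 for the more electron-rich alkyne carbon (probably a mistake, as both groups should shift the π electrons toward C3), and so expected C1 to pair with an electrophilic C6. The forecaster concluded that the contact C6-C1 would be the shorter and more developed one at the transition state, and that N2-C3 would lag a little. The forecaster pictured a central transition state, since it expected only a moderate release of energy.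

With that in mind, turn to the calculation, one question at a time. The setting, unless another is named: electronic energy, ωB97M-V/def2-TZVP//B3LYP-D3(BJ)/def2-SVP, the gas phase, with a barrier measured from the complex of the two partners. You asked about the height first. The calculation gives a 12.2 kcal/mol barrier above the complex of the two partners, in electronic energy at ωB97M-V/def2-TZVP//B3LYP-D3(BJ)/def2-SVP in the gas phase. The blind forecast of 22.0 kcal/mol for the barrier in electronic energy above the complex of the two partners at ωB97M-V/def2-TZVP//B3LYP-D3(BJ)/def2-SVP in the gas phase was 9.8 kcal/mol too high. The step as a whole comes with a reaction energy that comes to -62.4 kcal/mol between the minima at the two ends of the path, in electronic energy at ωB97M-V/def2-TZVP//B3LYP-D3(BJ)/def2-SVP in the gas phase. Before the geometry, take a glance at the frontier orbitals of the two partners. The gap from the HOMO of partner A to the LUMO of partner B at B3LYP-D3(BJ)/def2-SVP, 6.9 eV, is larger than the gap from the HOMO of partner B to the LUMO of partner A at B3LYP-D3(BJ)/def2-SVP, 5.6 eV.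

Now for the look of the transition state, your second question. The optimised structure has a single imaginary frequency of 312i cm-1, and along the path the bonds change in one stage. Start with the new carbon-carbon contact, which has C6-C1 measuring 2.32 Å at the transition state. The forecast of 2.20 Å for C6-C1 was 0.12 Å too short, which counts as a hit. Then comes the new carbon-nitrogen contact, with N2-C3 measuring 2.30 Å. The forecast of 2.34 Å for N2-C3 was 0.04 Å too long, which counts as a hit. The path ends with C6-C1 measuring 1.52 Å at the product end of the path and N2-C3 measuring 1.43 Å.

The remaining question is how far each bond has come. By bond order is meant the Wiberg bond order in the IAO basis, by charge the IAO charge, at B3LYP-D3(BJ)/def2-SVP. In the old multiple bonds of the two partners you find C6-N7 with a bond order of 1.47 at the transition state and C1-C3 with a bond order of 2.52. For the new bonds, C6-C1 has made 26% of its change in bond order, and N2-C3 has made 21% of its change in bond order. The two forming bonds have made 23% of their change in bond order on average. The blind forecast that the transition state would be central does not hold: the transition state is early.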